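One bond has to form and one has to break in `CS[C:6](=[S:9])[O:3][c:5]1ccccc1>>CS[C:6]([S:9][c:5]1ccccc1)=[O:3]`: C5-S9 forms and C5-O3 breaks. As drawn, from left to right, this step is a 1,3 shift of an aryl group from oxygen to sulfur in O-aryl thiono compounds.

Read the two sides as drawn. On the left, the phenyl ring is held through C5 to O3, O3 is joined to C6, and C6 carries S9 as a double bond along with a methylthio group. On the right, the phenyl ring is held through C5 to S9, S9 is joined to C6, and C6 carries O3 as a double bond, with the methylthio group still in place. So O3-C6 rises to a double bond and C6-S9 drops to a single bond in the same step.

The saddle point and the minima on both sides were optimised at B3LYP-D3(BJ)/def2-SVP in the gas phase, and every other level here is a single point on those structures. Two questions are open for a chemist looking at this step. How high is the barrier for carrying the phenyl ring from O3 to S9? How far does that figure differ from one level to the next?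

The setting, unless another is named: electronic energy, B3LYP-D3(BJ)/def2-SVP, the gas phase, with a barrier measured from the reactant at its lowest located minimum.

Start with the shifts. The first level shares its basis set with the level of the optimisation. Set against B3LYP-D3(BJ)/def2-SVP, B3LYP/def2-SVP//B3LYP-D3(BJ)/def2-SVP moves the barrier, counted from the reactant at its lowest located minimum, by 0.3 kcal/mol: the two values count as about the same; both barriers are in electronic energy in the gas phase. The next level brings another functional and another basis set. Set against B3LYP-D3(BJ)/def2-SVP, PBE0-D3(BJ)/def2-TZVP//B3LYP-D3(BJ)/def2-SVP lowers the barrier, counted from the reactant at its lowest located minimum, by 1.3 kcal/mol; both barriers are in electronic energy in the gas phase. The last level keeps that second basis set and brings a third functional. Set against B3LYP-D3(BJ)/def2-SVP, ωB97X-D/def2-TZVP//B3LYP-D3(BJ)/def2-SVP raises the barrier, counted from the reactant at its lowest located minimum, by 2.0 kcal/mol; both barriers are in electronic energy in the gas phase.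

Now the barrier itself, beginning with the level of the optimisation and then taking the other three in the same order. On the geometries optimised at B3LYP-D3(BJ)/def2-SVP, the saddle point's and those of the minima on both sides, the barrier in electronic energy above the reactant at its lowest located minimum in the gas phase comes to 40.4 kcal/mol at B3LYP-D3(BJ)/def2-SVP, 40.7 kcal/mol at B3LYP/def2-SVP, 39.1 kcal/mol at PBE0-D3(BJ)/def2-TZVP and 42.4 kcal/mol at ωB97X-D/def2-TZVP.

That leaves the two ends of the step, the reactant `CSC(=S)Oc1ccccc1` and the product `CSC(=O)Sc1ccccc1`. How does the pair compare? The level of the optimisation puts it at a -13.2 kcal/mol reaction energy at B3LYP-D3(BJ)/def2-SVP in the gas phase, in electronic energy, between the reactant and the product, each at its lowest located minimum. The first single point assigns the pair a -13.1 kcal/mol reaction energy at B3LYP/def2-SVP//B3LYP-D3(BJ)/def2-SVP in the gas phase, in electronic energy, between the reactant and the product, each at its lowest located minimum. The second single point comes to a -15.6 kcal/mol reaction energy at PBE0-D3(BJ)/def2-TZVP//B3LYP-D3(BJ)/def2-SVP in the gas phase, in electronic energy, between the reactant and the product, each at its lowest located minimum. The third single point gives a -15.4 kcal/mol reaction energy at ωB97X-D/def2-TZVP//B3LYP-D3(BJ)/def2-SVP in the gas phase, in electronic energy, between the reactant and the product, each at its lowest located minimum.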